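How close can somebody come to this transition state with nothing but the structures to look at?

Let us begin with what the forecaster could see, and what not. It saw the structures, the bonds that change, the level, the medium and what was asked. It saw no number of the calculation. So let us put ourselves in the same seat and look at the step as drawn: `CO[B:1](OC)[CH2:3][C:4]#[CH:9].[CH2:5]=[O:2]>>CO[B:1](OC)[O:2][CH2:5][CH:9]=[C:4]=[CH2:3]`

As drawn, from left to right, this step is a propargylboration of an aldehyde, in which the far end of the triple bond takes the carbonyl carbon over a ring of six.

Partner A is `[CH:9]#[C:4][CH2:3][B:1](OC)OC`, which bears B1, C3, C4 and C9, and partner B is `[CH2:5]=[O:2]`, which bears O2 and C5.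

Read the structures slowly. In partner A, B1 carries two methoxy groups and the methylene carbon C3. C3 is joined to C4, and C4 is joined to C9 by the triple bond. Partner B is a single carbon-oxygen double bond, with O2 on C5. Now look at the right-hand side. C5 is bonded to C9, O2 is bonded to B1, and C3 has left boron. Two bonds form, C9-C5 and B1-O2, and one breaks, C3-B1. In the drawing C4-C3 rises to a double bond and O2-C5 drops to a single bond, while C9-C4 goes from triple to double.

From there the forecaster began to reason. It reasoned that the two methoxy groups would feed the empty boron orbital and temper its acidity. It reasoned that the carbonyl would be activated less strongly for that reason. The forecaster expected the carbonyl of partner B to keep the electronic barrier within bounds. It reasoned that the linear unit would have to bend on its way to the allene. It argued that bringing two molecules into one tight cyclic arrangement would cost entropy, and that the free-energy barrier would sit above the electronic one. The forecaster guessed a value for that barrier and for the lengths of C9-C5 and C3-B1. It concluded that the transition state would be central.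

Now we can open the calculation. One convention comes first: bond orders are Wiberg bond orders in the IAO basis and charges are IAO charges, at B3LYP-D3(BJ)/def2-SVP. We start with the geometry. The transition state carries a single imaginary frequency of 247i cm-1. C9-C5 makes up 80% of the stretching of the three forming and breaking bonds in the imaginary mode. For the carbon-carbon contact itself, the optimised structure has a C9-C5 distance of 2.31 Å at the transition state. The forecast of 2.20 Å for C9-C5 was 0.11 Å too short, which counts as a hit.

Next, look at the boron end of partner A. Along the path the calculation has a C3-B1 distance of 1.60 Å at the reactant end of the path, and then a C3-B1 distance of 1.73 Å at the transition state. The forecast of 1.72 Å for C3-B1 was 0.01 Å too short, which counts as a hit.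

With the geometry in hand, we can ask how high the climb is. Barriers are counted from the separated molecules; unless something else is named they are given in free energy (low modes after Grimme, 1 atm), in the gas phase, at PBE0-D3(BJ)/def2-SVP//B3LYP-D3(BJ)/def2-SVP. For this step the calculation gives a barrier in free energy (low modes after Grimme, 1 atm) above the separated molecules at PBE0-D3(BJ)/def2-SVP//B3LYP-D3(BJ)/def2-SVP in the gas phase that comes to 12.1 kcal/mol. The blind forecast of 22.0 kcal/mol for the barrier in free energy (low modes after Grimme, 1 atm) above the separated molecules at PBE0-D3(BJ)/def2-SVP//B3LYP-D3(BJ)/def2-SVP in the gas phase was 9.9 kcal/mol too high.

What does it cost to bend the two molecules into their shapes at the top? The electronic distortion energy of partner B at B3LYP-D3(BJ)/def2-SVP in the gas phase, 5.5 kcal/mol, is smaller than that of partner A, 33.1 kcal/mol. Between the two partners so bent, the calculation places an electronic interaction energy of -38.3 kcal/mol between the two distorted partners at the transition state at B3LYP-D3(BJ)/def2-SVP in the gas phase.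

Which frontier orbitals lie closer to each other? The gap from the HOMO of partner B to the LUMO of partner A at B3LYP-D3(BJ)/def2-SVP, 8.5 eV, is larger than the gap from the HOMO of partner A to the LUMO of partner B at B3LYP-D3(BJ)/def2-SVP, 5.5 eV. As for the charge, partner A has taken up 0.11 e of charge at the transition state, and partner B has given up 0.11 e of charge at the transition state.

One question remains, and it concerns how far the bonds have come. The structure at the top shows a C9-C5 bond order of 0.25 at the transition state, a B1-O2 bond order of 0.62 and a C3-B1 bond order of 0.70. Counted as progress, C9-C5 has covered 24% of the way to its product bond order, and B1-O2 has covered 55% of the way to its product bond order. C3-B1 has covered 24% of the way to its product bond order. The three forming and breaking bonds have made 34% of their change in bond order on average. The blind forecast that the transition state would be central does not hold: this is an early transition state. For steps of this kind the more reliable ωB97M-V/def2-TZVP puts the barrier about 8 kcal/mol higher than PBE0-D3(BJ)/def2-SVP does.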